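`COC[C@@H]1C[C@:8]2(C)[N:2]=[N:6][C@H:7]1[N:5]=[N:9]2>>COC[C@@H]1C[C:8](C)=[N:2][N:6]=[CH:7]1.[N:5]#[N:9]`

`C[C@@:8]12CC[C@@H:7]([N:6]=[N:2]1)[N:5]=[N:9]2>>C[C:8]1=[N:2][N:6]=[CH:7]CC1.[N:5]#[N:9]`

Read from left to right, both reactions drawn here are of one class: each is a retro-Diels-Alder loss of dinitrogen from the bridged adduct of an azine and an alkene or allene.

The two reactants differ at a single position: on one carbon of the saturated two-carbon bridge, the methoxymethyl member bears a methoxymethyl group where the hydrogen member bears a hydrogen atom. Each reactant is a bicyclic molecule with bridgeheads C8 and C7, joined by three bridges of two atoms each: the azo unit of N2 and N6, the azo unit of N9 and N5, and the saturated carbon pair. C8 carries a methyl group and C7 a hydrogen atom. In both members, C8-N9 breaks and N5-C7 breaks, and no bond forms between atoms that were unbonded in the reactant. C8-N2 rises to a double bond, C7-N6 rises to a double bond, N6-N2 drops to a single bond, and N9-N5 rises to a triple bond. The changed group stands on the bridge carbon bonded directly to C7, next to an atom that loses a bond; the other bridge carbon is a methylene bonded to C8. The products are dinitrogen, made up of N5 and N9, and a six-membered cyclic azine of C8, N2, N6, C7 and the two bridge carbons, with the methyl group on C8. In the methoxymethyl member, that ring keeps the methoxymethyl group on the carbon next to C7.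

The geometries come from B3LYP-D3(BJ)/def2-SVP for both kinds of energy, the harmonic frequencies from the same level; the level B3LYP-D3(BJ)/def2-SVP and the gas phase apply to every barrier here; for either member a barrier is the height above the reactant at its lowest located minimum; which barrier is the lower is said only for gaps over 1.0 kcal/mol; 298.15 K and 1 atm, ideal gas, are the conditions of the free energies.

In electronic energy one finds a barrier of 10.8 kcal/mol for the methoxymethyl member and of 9.8 kcal/mol for the hydrogen member: the two lie 1.0 kcal/mol apart, too close to call.

The methoxymethyl member comes to a barrier of 8.7 kcal/mol in free energy, the hydrogen member to one of 7.6 kcal/mol: the two lie 1.1 kcal/mol apart, and the hydrogen member has the lower barrier.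

Between electronic energy and free energy the two barriers move by -2.1 kcal/mol (the methoxymethyl member) and -2.2 kcal/mol (the hydrogen member); the gap, the hydrogen member's barrier less the methoxymethyl member's, goes from -1.0 kcal/mol to -1.1 kcal/mol: a move of 0.1 kcal/mol.

Among 416 counted pairs that 385 reactions of the class form, the median size of a barrier's move is 2.2 kcal/mol, that of a gap's move 0.1 kcal/mol; 0.3 kcal/mol or less is the move of eight gaps in ten; taken over the 71 pairs whose gap is called in electronic energy: the same order in free energy in 44, the other order in none, too close to call in 27; this pair is among those counted.

As for a further pair of this class, take the gap in electronic energy as the estimate of the gap in free energy, usually to within 0.3 kcal/mol; against a gap's 0.1 kcal/mol, a barrier's own median move is 2.2 kcal/mol: twice as much or more; none of these numbers says how accurate the harmonic treatment is.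

Worked on this pair: a move of 0.1 kcal/mol, within the allowance of 0.3 kcal/mol; and an order that cannot be called in electronic energy is called in free energy: the lower barrier is the hydrogen member's.

How often such an estimate holds was counted on some computed cases of the class; for further cases it may hold less often.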